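Which bonds have to be broken here, and which made? Take the reaction as drawn: `O=[c:7]1[o:5][c:4](-c2cccc(C3CCCC3)c2)[n:2][s:9]1>>O=[C:7]=[O:5].c1cc(C2CCCC2)cc([C:4]#[N+:2][S-:9])c1`.

The step drawn here, read from left to right, is a loss of carbon dioxide from a 1,3,4-oxathiazol-2-one to a nitrile sulfide.

Start with the reactant. It is a five-membered ring with one sulfur, one nitrogen, one oxygen and two carbons in it, and one of those carbons carries a carbonyl oxygen outside the ring. Walk round it by the labels. C7 carries that carbonyl oxygen and is bonded to O5 and to S9. O5 goes on to C4, C4 goes on to N2, and N2 goes on to S9, which closes the ring back at C7.

What has to go? Two bonds break, C4-O5 and S9-C7. Cut those two and the ring comes apart into two molecules. O5 parts from C4 and stays on C7. S9 parts from C7 and stays on N2.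

What do you get? One part holds C7, O5 and the carbonyl oxygen: that is carbon dioxide, `O=[C:7]=[O:5]`, and in it C7-O5 rises to a double bond. The other part holds C4, N2 and S9: that is the nitrile sulfide `[S-:9][N+:2]#[C:4]c1cccc(C2CCCC2)c1`, and in it C4-N2 rises to a triple bond. Its drawn formal charges are plus on N2 and minus on S9.

And what has to be made between atoms that were apart? Nothing: every pair of atoms bonded in the products is already bonded in the reactant, and the nitrogen-sulfur bond stands on both sides of the arrow.

What does this step bear at its reacting atoms? C4 carries a phenyl ring, and that phenyl ring has a cyclopentyl group in the meta position, counted from the carbon joined to C4. This whole group stays on C4 in the nitrile sulfide. N2, O5 and S9 carry no group at all, and C7 carries the carbonyl oxygen alone.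

Now take the path from the saddle point down to both ends: where between those ends does the saddle point stand?

Energies are electronic, at B3LYP-D3(BJ)/def2-SVP in the gas phase, counted from the minimum at the reactant end of the path; how far a bond has come means the share made of its change in Wiberg bond order between the path's two ends. 33.4 kcal/mol up to the saddle point, +8.3 kcal/mol from end to end of the path. The saddle point in numbers: C4-O5 2.05 Å (bond order 0.27) and S9-C7 2.19 Å (bond order 0.53).

The 44 steps of its class, computed alike, have a median of 62% for how far the two breaking bonds have come at the saddle point, and eight of ten lie between 61% and 63%; here it is 62% on the mean: this step lies at that median. Cut in two at their median reaction energy, +8.6 kcal/mol, these steps stand so: the less uphill half has its saddle points at a median of 62%, the other half at 62%: within a point of each other: in this class the two halves do not part; this step is of the less uphill half. Three classes, computed alike and ordered by their median reaction energies, each with that median and, behind it, the median of how far the bonds have come at its saddle points: a 1,3-dipolar cycloaddition of a nitrile imine to an alkene, 273 steps: -56.0 kcal/mol, 23%; a retro-Diels-Alder loss of an alkene from a bicyclooctadiene to an arene, 43 steps: -10.3 kcal/mol, 50%; this step's class, 44 steps: +8.6 kcal/mol, 62%. Over the steps of this step's class the bond in C4-O5's place is the further along at the saddle point in 100 of every 100, the one in S9-C7's place in 0; in 0 the two are level or no call can be made; in this step C4-O5 is the further along. On a next step of this step's class allow for one point to either side of the class's median: eight of ten or more of its steps lie within that. On the same geometries the more reliable ωB97M-V/def2-TZVP gives this step a barrier of 40.9 kcal/mol. ωB97M-V/def2-TZVP also gives this step a reaction energy of +17.0 kcal/mol, though it may overshoot there. At ωB97M-V/def2-TZVP the median reaction energy for this step's class would be about +18 kcal/mol in place of +8.6 kcal/mol.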